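Two cyano groups on one ring carbon, a para-bromophenyl group on the ring nitrogen and an unsubstituted methylene as the third ring member: these are the groups that stand at the reacting atoms in `N#C[C:8]1(C#N)[CH2:2][N:9]1c1ccc(Br)cc1>>N#C[C-:8](C#N)[N+:9](c1ccc(Br)cc1)=[CH2:2]`. The step drawn here, read from left to right, is a ring opening of an aziridine to an azomethine ylide.

The reactant, `N#C[C:8]1(C#N)[CH2:2][N:9]1c1ccc(Br)cc1`, is a neutral three-membered ring of C8, C2 and N9. C8 is a quaternary carbon: its four bonds go to the two cyano groups, to C2 and to N9. C2 carries two hydrogens and no other substituent, and its remaining bonds go to C8 and N9. N9 has three bonds, to C8, to C2 and to the ipso carbon of the aryl ring, and it carries no hydrogen. The bromine stands on the aryl ring para to N9, and neither it nor the cyano groups take part in the bonds that change.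

Two bonds change. C8-C2 breaks, which opens the ring. N9-C2 rises to a double bond. One bond breaks and none forms, and the link between N9 and the dicyano carbon is drawn single on both sides of the arrow.

In `[CH2:2]=[N+:9](c1ccc(Br)cc1)[C-:8](C#N)C#N` the three former ring atoms make an open chain with N9 in the middle. The new carbon-nitrogen double bond ends in a methylene, and N9 bears a formal positive charge. C8, now with three bonds, bears a formal negative charge along with both cyano groups. The two formal charges cancel, and the product is an isomer of the reactant.

On geometries from B3LYP-D3(BJ)/def2-SVP throughout: electronic energies in the gas phase, with barriers from the reactant at its lowest located minimum. This step's barrier reads 24.5 kcal/mol at B3LYP-D3(BJ)/def2-SVP and 25.1 kcal/mol at B3LYP-D3(BJ)/def2-TZVP, a move by +0.6 kcal/mol. In its class, 57 steps computed alike, the same change comes to +0.6 kcal/mol in the median and to between 0.0 kcal/mol and +0.6 kcal/mol in eight of ten: this step lies at the upper edge of that span. A next step of this class computed alike: its barrier at B3LYP-D3(BJ)/def2-SVP plus the class's median, give or take 0.6 kcal/mol, is what to expect at B3LYP-D3(BJ)/def2-TZVP: it held in eight of ten or more of these steps. On this step itself 24.5 kcal/mol with the median added gives 25.1 kcal/mol, 0.0 kcal/mol from the 25.1 kcal/mol at B3LYP-D3(BJ)/def2-TZVP: within that allowance. With the geometries unchanged, a better level, ωB97M-V/def2-TZVP, gives this step a barrier of 32.6 kcal/mol.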